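Drawing first, `O=[C:8]=[CH:6]Br.CCO[CH:9]=[CH2:2]>>CCO[C@H:9]1[C@H:6](Br)[C:8](=O)[CH2:2]1`: C6 carries bromine and one hydrogen and is double-bonded to C8, the ketene carbon that also bears the oxygen. C9 carries one hydrogen and an ethoxy group, attached through its oxygen, and C2 is the methylene end of that vinyl unit.

As drawn, from left to right, this step is a [2+2] cycloaddition of a ketene with an alkene to a cyclobutanone.

The ketene is bromoketene, `O=C=CBr`, and the alkene is ethyl vinyl ether, `C=COCC`. The one product is `CCO[C@H:9]1[C@H:6](Br)[C:8](=O)[CH2:2]1`, a cyclobutanone with C8 as its carbonyl carbon. Going round its ring, the bromine-bearing C6 stands next to C8, the ethoxy-bearing C9 next to C6, and the methylene carbon C2 between C9 and C8. C6-C9 forms, and C8-C2 forms. C6-C8 drops to a single bond. C2-C9 drops to a single bond. C6 and C9 are stereocentres in the drawn product.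

The energies are electronic, in the gas phase; both levels are run on one set of geometries, from B3LYP-D3(BJ)/def2-SVP; by reaction energy is meant the difference between the separate, relaxed molecules of the two sides. This step's reaction energy reads -25.5 kcal/mol at B3LYP/def2-SVP and -31.0 kcal/mol at B3LYP-D3(BJ)/def2-SVP; the shift is -5.5 kcal/mol. In this class, with 85 steps counted, shifts run from -7.5 kcal/mol to -5.0 kcal/mol in eight cases of ten, with a median of -6.2 kcal/mol; this step is among those counted and lies inside that span. Given a further step of the class, the estimate of the reaction energy at B3LYP-D3(BJ)/def2-SVP is the value at B3LYP/def2-SVP less 6.2 kcal/mol, usually to within 1.3 kcal/mol, that span's farthest reach from its median; that margin is on the change of level alone. For this step the rule yields -25.5 kcal/mol less 6.2 kcal/mol, that is -31.7 kcal/mol, against -31.0 kcal/mol at B3LYP-D3(BJ)/def2-SVP; the difference, 0.7 kcal/mol, is inside the margin.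

How often such an estimate holds was counted on some computed cases of the class; for further cases it may hold less often.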